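`C1CCN([C:9](=[CH2:3])/[CH:4]=[CH:1]\[CH3:2])C1`

Start with what hangs on the reacting carbons. A pyrrolidine ring sits through its nitrogen on C9, an inner carbon of the chain. Next to it, C3 is a methylene end, and at the other end of the chain C2 is a methyl group. C4 and C1 each carry one hydrogen and no other group. The reaction as drawn is `C1CCN([C:9](=[CH2:3])/[CH:4]=[CH:1]\[CH3:2])C1>>C1CCN(/[C:9]([CH3:3])=[CH:4]/[CH:1]=[CH2:2])C1`.

As drawn, from left to right, this step is a [1,5]-sigmatropic hydrogen shift.

The reactant, `[CH2:3]=[C:9](/[CH:4]=[CH:1]\[CH3:2])N1CCCC1`, is a diene with a chain of five carbons. C3 is double-bonded to C9, C9 is singly bonded to C4, C4 is double-bonded to C1, and C1 carries the methyl carbon C2. The double bond between C4 and C1 is drawn cis, with C9 and C2 on the same side of it. The pyrrolidine ring holds five atoms, four carbons and the nitrogen, and none of its bonds changes in the drawing.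

The atom that moves is H2, one of the three hydrogens of the methyl group. H2-C2 breaks and H2-C3 forms. That is one bond made and one bond lost, and the hydrogen travels from one end of the chain to the other. The double bonds shift along the chain in the same step. C2-C1 rises to a double bond. C1-C4 drops to a single bond. C4-C9 rises to a double bond. C9-C3 drops to a single bond.

The product, `[CH2:2]=[CH:1]/[CH:4]=[C:9](\[CH3:3])N1CCCC1`, is again a diene and has the same atoms as the reactant. The two ends of the chain have traded roles: C3 is now a methyl group on C9, and C2 is now a methylene end, double-bonded to C1. The nitrogen stays on C9 throughout. In the reactant, C9 is an inner carbon of the diene; in the product, it is an end carbon of the diene, carrying both the ring and the new methyl group. The ring nitrogen and C1 are drawn trans across the double bond between C9 and C4.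

At B3LYP-D3(BJ)/def2-SVP in the gas phase: electronic energies, counted from the minimum at the reactant end of the path; a bond's progress is the share made of its change in Wiberg bond order between the path's two ends. The barrier comes to 31.0 kcal/mol, the reaction energy to -0.9 kcal/mol. The saddle point has H2-C3 at 1.45 Å (bond order 0.46) and H2-C2 at 1.42 Å (bond order 0.47). 49%: so far, on the mean, the two forming and breaking bonds have come at the saddle point; over 508 steps of the class, computed alike, the median is 49%, and the middle eight tenths run from 47% to 51%: this step lies inside that span. Halved at the median of their reaction energies, -3.4 kcal/mol, these steps show a median of 49% at the saddle points of the half with the lower reaction energies and of 50% in the other half: within a point of each other: in this class the two halves do not part; this step is of the half with the higher reaction energies. Three classes computed alike, in the order of their median reaction energies, each with that median and with the median of how far the bonds have come at its saddle points: 405 steps of the kind a 1,3-dipolar cycloaddition of a sulfine (a thiocarbonyl oxide) to an alkyne: -57.5 kcal/mol, 30%; 174 steps of the kind a 6 pi electrocyclic ring closure: -22.7 kcal/mol, 40%; this step's own class, 508 steps: -3.4 kcal/mol, 49%. On a next step of this step's class allow for 2 points to either side of the class's median: eight of ten or more of its steps lie within that. At the more reliable ωB97M-V/def2-TZVP the median reaction energy for the 1,3-dipolar cycloaddition of a sulfine to an alkyne would be about -50 kcal/mol in place of -57.5 kcal/mol.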